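A six-membered cyclic ester bears a furan ring on the carbon next to its carbonyl group, and it comes apart like this: `O=[C:5]1[O:9][CH2:7][CH:6]=[CH:1][C@@H:3]1c1ccoc1>>O=[C:5]=[O:9].c1cc(/[CH:3]=[CH:1]/[CH:6]=[CH2:7])co1`. Go round the ring on the left. C5 is the carbonyl carbon and is bonded to the ring oxygen O9. O9 is bonded to C7, a methylene group. C7 is bonded to C6, and C6 and C1 share the one carbon-carbon double bond of the ring. C1 is bonded to C3, the carbon that bears the furan, and C3 is bonded to C5, which completes the ring. So the ester unit is tied to the carbon part at two places, C3 through C5 and C7 through O9, and C3 and C7 flank the double bond.

On the right stand two molecules. One is carbon dioxide, built from C5, O9 and the carbonyl oxygen. The other is a chain of four carbons, C3, C1, C6 and C7, with the furan on C3 and a methylene end at C7. Getting from left to right takes two breaks. C3-C5 breaks and C7-O9 breaks, so the ester unit leaves whole. O9-C5 rises to a double bond, giving carbon dioxide its second carbon-oxygen double bond. In the carbon chain, C3-C1 rises to a double bond, C6-C7 rises to a double bond, and C1-C6 drops to a single bond. The chain therefore has two double bonds where the ring had one, and it is drawn with C3-C1 trans. C3 is a stereocentre on the left and no stereocentre on the right. No hydrogen changes place: C7 keeps its two, and C3, C1 and C6 keep one each. None of the furan atoms is labelled, and the furan ring stands intact on both sides.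

How high is the barrier to this change?

No structure was relaxed in a solvent: each number there rests on single points at the gas-phase geometries and is set against the gas phase; energies are electronic, at B3LYP-D3(BJ)/def2-SVP, the barrier counted from the minimum at the reactant end of the path; 0.5 kcal/mol or less counts as about the same. For this step the calculation gives a barrier of 36.7 kcal/mol in the gas phase. For acetonitrile, the conductor-like model lowers the barrier by 1.1 kcal/mol; SMD lowers it by 0.6 kcal/mol. For toluene, the conductor-like model lowers the barrier by 0.5 kcal/mol; SMD leaves it unchanged to the tenth of a kcal/mol: both count as about the same as in the gas phase. In the conductor-like model the barrier comes out 0.6 kcal/mol lower in acetonitrile than in toluene. Charges are IAO charges. The labelled atoms are the six ring atoms as drawn, C3, C5, O9, C7, C6 and C1: C3-C5 breaks, C7-O9 breaks, C3-C1 rises to a double bond, C6-C7 rises to a double bond, O9-C5 rises to a double bond, and C1-C6 drops to a single bond. Signs aside, the labelled atoms bear about as much charge at the transition state as at the reactant end of the path. Take 100 steps computed alike whose labelled atoms bear about as much charge, signs aside, at the transition state: acetonitrile in the conductor-like model lowers the barrier in 54 of them, leaves it about the same in 33 and raises it in 13; this step is among the 54 with the lower barrier; in SMD acetonitrile lowers this step's barrier.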